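`C/[N:7]=[N+:1](\C)[N-:4]C(=O)C(F)(F)F.C[C:9]#[CH:6]>>C[N:7]1[N:1](C)[N:4](C(=O)C(F)(F)F)[C:9](C)=[CH:6]1`

`CC(=O)[N-:4]/[N+:1](C)=[N:7]/C.C[C:9]#[CH:6]>>CC(=O)[N:4]1[N:1](C)[N:7](C)[CH:6]=[C:9]1C`

The pair shown is made of two reactions of a single class: from left to right as drawn, a 1,3-dipolar cycloaddition of an azimine to an alkyne each time.

Both members share one alkyne and one chain of three nitrogen atoms. On each left-hand side stand two separate molecules: the alkyne, with a triple bond between C9 and C6 and a methyl group on C9, and the azimine, an open chain of N7, N1 and N4 with a methyl group on N7 and another on N1, a double bond between N7 and N1, a formal positive charge on N1 and a formal negative charge on N4. On each right-hand side stands one molecule, a five-membered ring of N7, N1, N4, C9 and C6 that carries no formal charges. The right-hand side has two bonds that the left-hand side lacks: N7-C6 and N4-C9. N7-N1 drops to a single bond, and C6-C9 drops to a double bond. The one changed group is the acyl group on N4: a trifluoroacetyl group in the trifluoroacetyl member, an acetyl group in the acetyl member. On both sides its carbonyl carbon is bonded directly to N4, an atom whose bonds change. The two groups differ at the carbon next to that carbonyl carbon, two bonds from N4, which bears three fluorine atoms in the trifluoroacetyl member and three hydrogen atoms in the acetyl member.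

Structures are not part of the comparison: reactants and products are the gas-phase ones in both media; neither the kind of energy nor the level changes: each number is an electronic reaction energy at B3LYP-D3(BJ)/def2-SVP; one definition serves both members: right-hand side less left-hand side, taken between the separate, relaxed molecules of the two sides; reaction energies are ranked with their signs, the more negative being the lower, and not ranked at 1.0 kcal/mol or less apart.

In the gas phase the reaction energy of the trifluoroacetyl member is -64.5 kcal/mol and that of the acetyl member -66.0 kcal/mol: a difference of 1.5 kcal/mol, and the acetyl member lies lower.

The trifluoroacetyl member has a reaction energy of -54.8 kcal/mol in a conductor-like polarizable continuum model of acetonitrile, the acetyl member one of -58.2 kcal/mol; the two differ by 3.4 kcal/mol, with the acetyl member the lower.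

Subtracting the trifluoroacetyl member's reaction energy from the acetyl member's gives the energy of a formal exchange: the acetyl member's reaction forwards, the trifluoroacetyl member's backwards.

The trifluoroacetyl member's reaction energy shifts by +9.7 kcal/mol between the gas phase and the conductor-like model of acetonitrile; the acetyl member's shifts by +7.8 kcal/mol; with its sign, the difference is -1.5 kcal/mol before and -3.4 kcal/mol after the change, 1.9 kcal/mol apart.

For this class the count runs over 570 pairs, which draw on 377 reactions: a reaction energy shifts by 6.7 kcal/mol in the median, a difference by 1.4 kcal/mol (sizes only); eight in ten differences change by 3.1 kcal/mol at most; of 447 pairs with a lower member in the gas phase, that member is still the lower in the conductor-like model of acetonitrile in 399, the other one in 4, and the call is too close in 44; this pair was itself counted.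

If the pair is a new one of this class, no correction is applied: the difference in the gas phase is taken over in the conductor-like model of acetonitrile, and eight times out of ten that misses by 3.1 kcal/mol or less; the ranking is kept in 399 of 447 ranked pairs; single reaction energies are shifted at least twice as much, 6.7 kcal/mol against 1.4 kcal/mol in the median; the 3.1 kcal/mol reflects how the differences scatter, not how accurate the continuum model is.

In this pair the difference changes by 1.9 kcal/mol, within the rule's 3.1 kcal/mol; the ranking is the same both times: the acetyl member lies lower in the gas phase and in the conductor-like model of acetonitrile.

How often such an estimate holds was counted on some computed cases of the class; for further cases it may hold less often.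

On the same geometries the more reliable ωB97M-V/def2-TZVP gives gas-phase reaction energies of -61.5 kcal/mol for the trifluoroacetyl member and -64.2 kcal/mol for the acetyl member.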